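Look at what is drawn, `N=[C:8]=[CH:5][CH3:4]`. C4 is a methyl carbon and carries three hydrogens, H4a and H4b among them. C5, next to it, bears one hydrogen and a double bond to C8. C8 has no hydrogen at all; its second double bond goes to a nitrogen, and that nitrogen carries a hydrogen of its own. What sits beside the reacting atoms, then? You have a methyl group on C5 at one side, and a nitrogen with its hydrogen on C8 at the other.

What can this molecule do with those three carbons? Here is one answer as a drawn reaction, `N=[C:8]=[CH:5][CH3:4]>>[H]/N=[CH:8]\[CH:5]=[CH2:4]`, and here is its twin, `N=[C:8]=[CH:5][CH3:4]>>[H]/N=[CH:8]/[CH:5]=[CH2:4]`.

Read the two side by side. In channel 1, C8-H4b forms and C4-H4b breaks. In channel 2, C8-H4a forms and C4-H4a breaks. In both, C4-C5 rises to a double bond and C5-C8 drops to a single bond. In each product, C4 and C5 make up a vinyl group on C8, and C8 bears a hydrogen.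

Where, then, is the fork? It lies in the geometry about the carbon-nitrogen double bond, not in which of the equivalent methyl hydrogens C4 loses, and you can see its mark in the products. Channel 1 gives `[H]/N=C\C=C`, with the vinyl group on the same side of the carbon-nitrogen double bond as the hydrogen on nitrogen. Channel 2 gives `[H]/N=C/C=C`, with the vinyl group on the opposite side. At the transition state of each channel, the reacting atoms form a ring of four atoms.

What can you say before any calculation? The forecaster expected that the two barriers would lie close together. It reasoned that the difference would come from side contacts at the carbon receiving the hydrogen. The forecaster argued that the transition state of channel 2 would keep the forming vinyl fragment away from the substituent on nitrogen. It thought that the small moving hydrogen would tolerate the neighbouring hydrogen on nitrogen well. The forecaster expected that channel 2 would have the slightly lower barrier. The forecaster guessed a size for that gap as well.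

The energies are the RGD1 data set's own, at B3LYP-D3/TZVP; the set assigned each saddle point to its reaction with a trained classifier and reports no path followed from any of them at a DFT level; bond orders and charges are ours, at B3LYP-D3(BJ)/def2-SVP on the data set's geometries. Unless something else is named, an energy here is an electronic energy at B3LYP-D3/TZVP in the gas phase, and a barrier is counted from the reactant as the data set optimised it on its own.

On the two barriers: the blind forecast that channel 2 would have the lower barrier holds: the barrier in electronic energy at B3LYP-D3/TZVP in the gas phase (above the reactant as the data set optimised it on its own) on channel 2, 73.8 kcal/mol, is lower than that on channel 1, 77.8 kcal/mol. The blind forecast of 1.5 kcal/mol for the gap by which channel 2 would lie below the other, both barriers taken in electronic energy at B3LYP-D3/TZVP in the gas phase (above the reactant as the data set optimised it on its own), came out 2.5 kcal/mol too small.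

In the calculation, channel 2 has the lower barrier of the two channels told here, and the barrier in electronic energy at B3LYP-D3/TZVP in the gas phase (above the reactant as the data set optimised it on its own) of channel 2 lies 4.0 kcal/mol below that of channel 1.

Now to the bonds at each saddle point. By bond order is meant the Wiberg bond order in the IAO basis, at B3LYP-D3(BJ)/def2-SVP on the data set's geometries. Take H4b: C8-H4b has made 50% of its change in bond order at the transition state of channel 1, and C4-H4b has made 54% of its change in bond order. At the transition state of channel 1, C4-H4b and C8-H4b are about equally far along.

Now take H4a: C8-H4a has made 50% of its change in bond order at the transition state of channel 2, and C4-H4a has made 54% of its change in bond order. C4-H4a and C8-H4a are about equally far along at the transition state of channel 2.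

Where does each saddle point stand between its reactant and its product? The transition state is central in both channels. Set the two channels beside each other at that picture: the two channels are about the same in the mean share of their change in bond order that the two forming and breaking bonds have made and the synchronicity, all at the transition state.

And the two sides of the reaction? The reaction energy in electronic energy at B3LYP-D3/TZVP in the gas phase (between the molecules of the two sides, each as the data set optimised it on its own) on channel 1, -4.5 kcal/mol, and that on channel 2, -4.5 kcal/mol, are about the same.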